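`CCC[C:6]#[N+:2][S-:5].c1cc([C:7]#[CH:9])ccn1`

C6-C9 forms and S5-C7 forms: those are the two bonds to be made, and no bond has to be broken outright. As a scheme, the reaction is `CCC[C:6]#[N+:2][S-:5].c1cc([C:7]#[CH:9])ccn1>>CCC[c:6]1[n:2][s:5][c:7](-c2ccncc2)[cH:9]1`. C6-N2 is drawn as a triple bond in one starting material and C9-C7 as a triple bond in the other; both end up as bonds of the new ring.

The sulfur-bearing molecule, `CCC[C:6]#[N+:2][S-:5]`, has three atoms in a row at its reacting end: C6, N2 and S5. N2 carries a formal positive charge and S5 a formal negative charge. C6 carries a straight propyl group. N2 is bonded to C6 and S5 alone, and S5 has no other neighbour.

The other molecule, `c1cc([C:7]#[CH:9])ccn1`, is a pyridine with an ethynyl group on the ring carbon opposite the ring nitrogen. C7 is the ethynyl carbon bonded directly to the pyridine ring. C9 is the terminal ethynyl carbon and carries one hydrogen. The pyridine nitrogen is not a labelled atom, and none of its bonds changes.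

The product, `CCC[c:6]1[n:2][s:5][c:7](-c2ccncc2)[cH:9]1`, is an isothiazole, a five-membered ring with one nitrogen and one sulfur. Going round this ring, the atoms are C6, N2, S5, C7 and C9. The nitrogen-sulfur bond of the starting molecule stays and is now a ring bond. The propyl group stays on C6, which now stands between N2 and C9. The pyridine ring stays on C7, which now stands between S5 and C9. C9 keeps its hydrogen and lies between the two substituted ring carbons. As drawn, the product carries neither of the formal charges.

As drawn, this reaction is a 1,3-dipolar cycloaddition of a nitrile sulfide to an alkyne; a card of that class is counted over 41 such reactions that we have computed ourselves, each with a path that joins its two ends; all of them are computed here along the path that bonds the substituted carbon of the alkyne to the sulfur end of the dipole, and pair a nitrile sulfide with a terminal alkyne; this reaction, of which the same holds, is not among them. At ωB97M-V/def2-TZVP//B3LYP-D3(BJ)/def2-SVP in the gas phase, all energies are electronic; a barrier counts from the separated molecules. The card's barriers have a median of 8.4 kcal/mol, which is the card's estimate for this reaction; eight of ten lie between 5.6 kcal/mol and 11.5 kcal/mol. How far such an estimate carries, the members show: left out in turn and given the median of the others, they are missed by 1.9 kcal/mol on the mean; for 44% of them the estimate lies within two kcal/mol. This reaction's calculated barrier is 10.9 kcal/mol. This barrier lies inside the span in which eight of ten of the card's barriers lie. The estimate missed by 2.5 kcal/mol, too low; that is larger than the card's mean error of 1.9 kcal/mol. At the saddle point, C6-C9 measures 2.16 Å to 2.36 Å in eight of ten of the card's reactions; the estimate, their median, is 2.24 Å, the calculated length 2.23 Å, 0.01 Å apart; S5-C7 measures 2.71 Å to 3.32 Å in eight of ten of the card's reactions; the estimate, their median, is 2.85 Å, the calculated length 2.91 Å, 0.06 Å apart. S5-C7 is the longer of the two forming bonds in the card's estimate and in the calculation alike. Judged by how far the bond changes have come, the transition state is early.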